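On the left of `Clc1ccccc1[N:2]=[N+:8]=[N-:3].CN(C)[CH:9]=[CH2:4]>>CN(C)[C@@H:9]1[N:2](c2ccccc2Cl)[N:8]=[N:3][CH2:4]1`, N2 carries a benzene ring with a chlorine on the ring carbon next to the one bonded to N2. N8 is the middle nitrogen and N3 the free end of the chain. On the alkene, C9 bears the dimethylamino group and C4 is a bare methylene end.

What kind of step joins these two molecules? The step drawn here, read from left to right, is a 1,3-dipolar cycloaddition of an azide to an alkene. Two bonds form, N2-C9 and N3-C4. C9-C4 drops to a single bond, and N2-N8 drops to a single bond. The product holds a five-membered ring.

What should the structures promise? The forecaster reasoned that the azide has to bend and that the alkene has to lose its conjugation, and that both would make the climb demanding. It reasoned that the dimethylamino group would narrow the frontier gap and bring the barrier down. The forecaster thought the chlorine on the ring would change little. For the end of the path, the forecaster reasoned that two new bonds would replace one carbon-carbon pi bond and part of the azide pi system. It expected the step to run downhill, with the lost conjugation of the alkene taking some of that energy back.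

How high is the saddle point? For the energies that follow, unless something else is named, an energy here is an electronic energy at ωB97M-V/def2-TZVP on geometries from B3LYP-D3(BJ)/def2-SVP in the gas phase and a barrier is counted from the separated molecules. The calculation gives a barrier of 12.1 kcal/mol in electronic energy above the separated molecules at ωB97M-V/def2-TZVP//B3LYP-D3(BJ)/def2-SVP in the gas phase. The blind forecast of 13.0 kcal/mol for the barrier in electronic energy above the separated molecules at ωB97M-V/def2-TZVP//B3LYP-D3(BJ)/def2-SVP in the gas phase came out 0.9 kcal/mol too high, which counts as a hit.

What becomes of that number as the kind of energy is varied? Zero-point energy comes first, with a barrier of 13.2 kcal/mol in electronic energy with zero-point energy above the separated molecules at ωB97M-V/def2-TZVP//B3LYP-D3(BJ)/def2-SVP in the gas phase. Enthalpy then shows a barrier of 12.8 kcal/mol in enthalpy above the separated molecules at ωB97M-V/def2-TZVP//B3LYP-D3(BJ)/def2-SVP in the gas phase. Free energy brings a barrier of 26.1 kcal/mol in free energy (harmonic, 1 atm) above the separated molecules at ωB97M-V/def2-TZVP//B3LYP-D3(BJ)/def2-SVP in the gas phase. The treatment of low modes after Grimme places the entropy of each vibration between that of a harmonic oscillator and that of a free rotor, the softer vibrations lying closer to the rotor, while zero-point energy and enthalpy stay harmonic. That treatment yields a barrier of 27.0 kcal/mol in free energy (low modes after Grimme, 1 atm) above the separated molecules at ωB97M-V/def2-TZVP//B3LYP-D3(BJ)/def2-SVP in the gas phase. The standard state is the remaining choice. Harmonic modes then give a barrier of 24.3 kcal/mol in free energy (harmonic, 1 M) above the separated molecules at ωB97M-V/def2-TZVP//B3LYP-D3(BJ)/def2-SVP in the gas phase. Low modes after Grimme then give a barrier of 25.1 kcal/mol in free energy (low modes after Grimme, 1 M) above the separated molecules at ωB97M-V/def2-TZVP//B3LYP-D3(BJ)/def2-SVP in the gas phase.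

What does the level of theory do to the electronic barrier? Keeping the structures of the saddle point and of the minima on both sides as B3LYP-D3(BJ)/def2-SVP gave them, the barrier in electronic energy above the separated molecules in the gas phase is 5.6 kcal/mol at B3LYP-D3(BJ)/def2-SVP, 2.9 kcal/mol at B3LYP-D3(BJ)/6-31G(d), 13.1 kcal/mol at ωB97X-D/def2-TZVP and 12.1 kcal/mol at ωB97M-V/def2-TZVP. Set against the level of the geometries, in electronic energy in the gas phase, the change from B3LYP-D3(BJ)/def2-SVP to B3LYP-D3(BJ)/6-31G(d)//B3LYP-D3(BJ)/def2-SVP lowers the barrier, counted from the separated molecules, by 2.7 kcal/mol. On the same geometries, in electronic energy in the gas phase, the change from B3LYP-D3(BJ)/def2-SVP to ωB97X-D/def2-TZVP//B3LYP-D3(BJ)/def2-SVP raises the barrier, counted from the separated molecules, by 7.5 kcal/mol.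

What do continuum solvents add? One solvent comes up here: going from the gas phase to a conductor-like polarizable continuum model of toluene at B3LYP-D3(BJ)/def2-SVP, in electronic energy, moves the barrier, counted from the separated molecules, by 0.5 kcal/mol: the two values count as about the same. With its second model, going from the gas phase to the SMD (solvation model based on density) continuum model of toluene at B3LYP-D3(BJ)/def2-SVP, in electronic energy, lowers the barrier, counted from the separated molecules, by 1.3 kcal/mol. Now the other solvent: going from the gas phase to a conductor-like polarizable continuum model of acetonitrile at B3LYP-D3(BJ)/def2-SVP, in electronic energy, lowers the barrier, counted from the separated molecules, by 1.1 kcal/mol. With the second model of that one, going from the gas phase to the SMD (solvation model based on density) continuum model of acetonitrile at B3LYP-D3(BJ)/def2-SVP, in electronic energy, lowers the barrier, counted from the separated molecules, by 2.4 kcal/mol.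

Where does the step lead? The path shows a -22.3 kcal/mol reaction energy in electronic energy between the minima at the two ends of the path at ωB97M-V/def2-TZVP//B3LYP-D3(BJ)/def2-SVP in the gas phase. The geometries' own level shows a -15.5 kcal/mol reaction energy in electronic energy between the minima at the two ends of the path at B3LYP-D3(BJ)/def2-SVP in the gas phase. The separated molecules show a -30.7 kcal/mol reaction energy in electronic energy between the separate, relaxed molecules of the two sides at ωB97M-V/def2-TZVP//B3LYP-D3(BJ)/def2-SVP in the gas phase. The blind forecast of -30.0 kcal/mol for the reaction energy in electronic energy between the separate, relaxed molecules of the two sides at ωB97M-V/def2-TZVP//B3LYP-D3(BJ)/def2-SVP in the gas phase came out 0.7 kcal/mol too high, which counts as a hit.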